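The reactant `CCC(=O)c1ccc[c:8]([C:1](=O)[N:9]=[N+:2]=[N-:4])c1` carries its reacting atoms in one chain on a benzene ring. Ring carbon C8 bears the carbonyl carbon C1, C1 bears a doubly bonded oxygen and N9, and N9 is the attached end of an azide unit, with N2 in the middle and N4 at the free end. As drawn, N2 has a formal positive charge and N4 a formal negative charge, and the whole group on C8 is an acyl azide. Each of the two ring neighbours of C8 carries a hydrogen. One of these neighbours also joins C8 to the ring carbon that bears a propanoyl group, a ketone side chain that stands meta to C8. None of the atoms of the propanoyl group appears among the bonds that change. On the right-hand side stand two molecules: the isocyanate `CCC(=O)c1ccc[c:8]([N:9]=[C:1]=O)c1`, with the propanoyl group in the same ring position and N9 on C8, and dinitrogen `[N:2]#[N:4]`, made of N2 and N4. The step drawn here, read from left to right, is a Curtius rearrangement.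

Between these structures, one bond forms and two break. The new bond C8-N9 forms, joining the ring carbon directly to the nitrogen. C8-C1 breaks, which takes the carbonyl carbon off the ring. N9-N2 breaks, which detaches N2 and N4 from the chain as a separate molecule. Two further bonds change their order in the same step: C1-N9, a single bond as drawn in the reactant, rises to a double bond, and N2-N4, a double bond as drawn, rises to a triple bond. C8 keeps its two ring neighbours and exchanges C1 for N9 as its third partner. N9 exchanges N2 for C8 and stays bonded to C1. C1 keeps its oxygen and ends with two neighbours, N9 and that oxygen. In the isocyanate, N9, C1 and the oxygen form a chain of two consecutive double bonds on C8. In dinitrogen, the formal charges of N2 and N4 are gone.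

Energies are electronic, at B3LYP-D3(BJ)/def2-SVP in the gas phase, counted from the minimum at the reactant end of the path; how far a bond has come means the share made of its change in Wiberg bond order between the path's two ends. The step has a barrier of 41.1 kcal/mol and a reaction energy of -45.9 kcal/mol. At the saddle point C8-N9 measures 2.12 Å (bond order 0.18), C8-C1 measures 1.56 Å (bond order 0.80) and N9-N2 measures 1.77 Å (bond order 0.51). 34%: so far, on the mean, the three forming and breaking bonds have come at the saddle point; over 165 steps of the class, computed alike, the median is 35%, and the middle eight tenths run from 33% to 36%: this step lies at the lower edge of that span. These steps split at their median reaction energy, -47.7 kcal/mol: the more downhill half has its saddle points at a median of 35%, the other half at 35%: in this class the two halves do not part clearly; this step is of the less downhill half. Three classes computed alike, in the order of their median reaction energies, each with that median and with the median of how far the bonds have come at its saddle points: this step's class, 165 steps: -47.7 kcal/mol, 35%; a propargyl Claisen-type [3,3]-sigmatropic rearrangement to an allene, 120 steps: -24.9 kcal/mol, 38%; a [1,7]-sigmatropic hydrogen shift, 67 steps: -3.7 kcal/mol, 49%. With the geometries unchanged, a better level, ωB97M-V/def2-TZVP, gives this step a barrier of 31.9 kcal/mol and a reaction energy of -54.1 kcal/mol. At ωB97M-V/def2-TZVP the median reaction energy for this step's class would be about -56 kcal/mol in place of -47.7 kcal/mol.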